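`C[C:8](C)=[N:4][CH:9](C)[C:5]#N`

Notes to self on the cyano shift. Bonds to keep straight: N4-C5 forms and C9-C5 breaks. Nothing else is made or cut as drawn.

The full labelled step is `C[C:8](C)=[N:4][CH:9](C)[C:5]#N>>C[C:8](C)=[N+:4]([C:5]#N)[CH-:9]C`. In the reactant `C[C:8](C)=[N:4][CH:9](C)[C:5]#N` the cyano carbon C5 sits on C9, and C9 is the neighbour of the imine nitrogen N4. In the product `C[CH-:9][N+:4]([C:5]#N)=[C:8](C)C` that same cyano group sits on N4. So the group hops from one atom to the atom next door. As drawn, N4 ends up with a formal positive charge and C9 with a formal negative one, while the reactant carries no formal charges at all. The double bond from C8 to N4 is drawn double on both sides.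

The saddle point and the minima on both sides of it were optimised at B3LYP-D3(BJ)/def2-SVP; every other level named below is a single point on those structures.

Questions I want answered. How high is the barrier for this hop? How does the number differ when a level other than the geometry's own is used? What does the dispersion term do to it?

Convention before any energy: what follows is electronic energy at B3LYP-D3(BJ)/def2-SVP in the gas phase wherever nothing else is named, with each barrier counted from the minimum at the reactant end of the path.

Start with the dispersion term, which is the one thing separating the two levels with the same basis set: at B3LYP-D3(BJ)/def2-SVP, in electronic energy, the D3(BJ) dispersion term moves the barrier, counted from the minimum at the reactant end of the path, by 0.2 kcal/mol, which counts as about the same.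

Next, the other two levels, shifts before absolute values. For the one: in electronic energy in the gas phase, the change from B3LYP-D3(BJ)/def2-SVP to M06-2X/def2-TZVP//B3LYP-D3(BJ)/def2-SVP raises the barrier, counted from the minimum at the reactant end of the path, by 5.7 kcal/mol. For the other: in electronic energy in the gas phase, the change from B3LYP-D3(BJ)/def2-SVP to ωB97M-V/def2-TZVP//B3LYP-D3(BJ)/def2-SVP raises the barrier, counted from the minimum at the reactant end of the path, by 9.1 kcal/mol.

Now the barriers themselves, same order of levels, worth having side by side when I come back to this: the barrier in electronic energy above the minimum at the reactant end of the path in the gas phase, always with the saddle point and the minima on both sides as optimised at B3LYP-D3(BJ)/def2-SVP, comes to 71.6 kcal/mol at B3LYP-D3(BJ)/def2-SVP, 71.9 kcal/mol at B3LYP/def2-SVP, 77.3 kcal/mol at M06-2X/def2-TZVP and 80.7 kcal/mol at ωB97M-V/def2-TZVP.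

Finally the reaction energies, which answer what the charge-separated product costs relative to the neutral imine. The geometry's own level has a reaction energy in electronic energy between the minima at the two ends of the path at B3LYP-D3(BJ)/def2-SVP in the gas phase that comes to 48.1 kcal/mol. With the dispersion term left off, the calculation finds a reaction energy in electronic energy between the minima at the two ends of the path at B3LYP/def2-SVP//B3LYP-D3(BJ)/def2-SVP in the gas phase that comes to 49.1 kcal/mol. The third level in the list has a reaction energy in electronic energy between the minima at the two ends of the path at M06-2X/def2-TZVP//B3LYP-D3(BJ)/def2-SVP in the gas phase that comes to 54.0 kcal/mol. The fourth level ends the list with a reaction energy in electronic energy between the minima at the two ends of the path at ωB97M-V/def2-TZVP//B3LYP-D3(BJ)/def2-SVP in the gas phase that comes to 57.8 kcal/mol.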